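Start with what the drawing gives you: `C/[N:5]=[N+:7](\C)[N-:4]C.C/[CH:2]=[CH:8]\C>>C[N:5]1[N:7](C)[N:4](C)[C@H:8](C)[C@@H:2]1C`. What sits on the reacting atoms? You find a methyl group on each of the three nitrogens, N5, N7 and N4, and a methyl group and one hydrogen on each of the carbons C2 and C8. The step drawn here, read from left to right, is a 1,3-dipolar cycloaddition of an azimine to an alkene. Which molecule is which? The azimine is `C/[N:5]=[N+:7](\C)[N-:4]C`, a chain of three nitrogens in which N5 is joined to N7 by a double bond, N7 carries the formal positive charge and N4 the formal negative charge. The alkene is `C/[CH:2]=[CH:8]\C`, with its two methyl groups drawn cis across the double bond between C2 and C8. Which bonds change? N5-C2 forms and N4-C8 forms, while N5-N7 drops to a single bond and C2-C8 drops to a single bond. At the saddle point the reacting atoms form a ring of five atoms, endo with methyl as the reference group. The product `C[C@@H:8]1[C@H:2](C)[N:5](C)[N:7](C)[N:4]1C` has a new saturated ring of three nitrogens and two carbons, and N7 and N4 now bear no formal charge. In this class two molecules meet at the saddle point; its barriers here are measured from the separated molecules, at B3LYP-D3(BJ)/def2-SVP, gas phase, on that level's own geometries and harmonic frequencies. The energy that vibrations keep at absolute zero, the zero-point energy, differs between starting point and saddle point: that difference is added to the electronic barrier. The electronic barrier of this step, 23.6 kcal/mol, becomes 24.8 kcal/mol with zero-point energy: the correction amounts to +1.2 kcal/mol. 198 steps counted for the class: a median correction of +1.6 kcal/mol, four in five between +1.2 kcal/mol and +2.0 kcal/mol; this step's correction lies at the lower end of that range. For a further step of the class: its electronic barrier plus 1.6 kcal/mol, margin 0.4 kcal/mol: enough in at least four of five counted steps. Here: 23.6 kcal/mol plus 1.6 kcal/mol makes 25.2 kcal/mol, against 24.8 kcal/mol computed: 0.4 kcal/mol apart, inside the margin.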